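Begin with what the drawing settles, and leave the rest open. `COCc1cccc([C:7]#[N+:6][S-:4])c1` carries a benzene ring with a methoxymethyl group, and that ring sits directly on C7. C7 is triple-bonded to N6, N6 bears S4, and the formal charges stand as plus on N6 and minus on S4. The partner, `Cl[C:8]#[CH:3]`, is a two-carbon chain with a triple bond: chlorine sits on C8 and hydrogen on C3. One molecule offers two ends, C7 and S4, and the other offers two ends, C8 and C3.

Which end can meet which? Two pairings exist, and two bonds form on each. In the names of the paths the substituted carbon is C8, the one with chlorine, and the name says what it bonds to. On the substituted carbon at carbon path, C7-C8 forms and S4-C3 forms, giving `COCc1cccc(-c2nscc2Cl)c1`; the whole reaction is `COCc1cccc([C:7]#[N+:6][S-:4])c1.Cl[C:8]#[CH:3]>>COCc1cccc(-[c:7]2[n:6][s:4][cH:3][c:8]2Cl)c1`. On the substituted carbon at sulfur path, C7-C3 forms and S4-C8 forms, giving `COCc1cccc(-[c:7]2[cH:3][c:8](Cl)[s:4][n:6]2)c1`. Each product holds a five-membered ring with sulfur and nitrogen adjacent. The two differ in the seat of chlorine: C8 stands next to C7 in the one and next to S4 in the other. The drawing stops there: it names the pairings and says nothing on their barriers.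

The forecaster reasoned that S4 would be the nucleophilic end and would lead the bond formation. The forecaster thought that chlorine would push the orbital weight of the triple bond toward C3, and that C8 would be the better place to hold negative charge. It reasoned that S4 attacking C3 would give the best orbital match. The forecaster expected that the substituted carbon at carbon path would have the lower barrier.

What follows is electronic energy at ωB97M-V/def2-TZVP on geometries from B3LYP-D3(BJ)/def2-SVP in the gas phase wherever nothing else is named, with each barrier counted from the separated molecules. On the two barriers: the blind forecast that the substituted carbon at carbon path would have the lower barrier does not hold: the barrier in electronic energy above the separated molecules at ωB97M-V/def2-TZVP//B3LYP-D3(BJ)/def2-SVP in the gas phase on the substituted carbon at carbon path, 12.0 kcal/mol, and that on the substituted carbon at sulfur path, 12.3 kcal/mol, are about the same.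

What do the two transition states look like? Terms come at the start: the bond orders are of Wiberg's kind, in the IAO basis and the charges are IAO charges, at B3LYP-D3(BJ)/def2-SVP. How far along is each saddle point? The transition state is early in both paths. Does one forming bond go on ahead of its partner, on either path? S4-C3 and C7-C8 are about equally far along at the transition state of the substituted carbon at carbon path. C7-C3 and S4-C8 are about equally far along at the transition state of the substituted carbon at sulfur path. A sceptic wants one figure for that evenness: the synchronicity at the transition state of the substituted carbon at sulfur path, 1.00, is larger than that at the transition state of the substituted carbon at carbon path, 0.92.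

What of the end atoms of `COCc1cccc([C:7]#[N+:6][S-:4])c1`, and of the forming bonds taken as a pair? The two paths are about the same in the mean share of their change in bond order that the two forming bonds have made, the charge on C7 and the charge on S4, all at the transition state. That leaves the two carbons of `[CH:3]#[C:8]Cl`, and here the numbers differ. On the substituted carbon at carbon path, the calculation has a charge of -0.16 e on C8 at the transition state of the substituted carbon at carbon path and a charge of -0.21 e on C3. On the substituted carbon at sulfur path, it has a charge of -0.27 e on C3 at the transition state of the substituted carbon at sulfur path and a charge of -0.10 e on C8.

How do the two barriers look with the method that supplied the geometries? The barrier in electronic energy above the separated molecules at B3LYP-D3(BJ)/def2-SVP in the gas phase on the substituted carbon at carbon path, 7.7 kcal/mol, and that on the substituted carbon at sulfur path, 8.5 kcal/mol, are about the same.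

Do the products part the paths, with chlorine in two different seats? The reaction energy in electronic energy between the separate, relaxed molecules of the two sides at ωB97M-V/def2-TZVP//B3LYP-D3(BJ)/def2-SVP in the gas phase on the substituted carbon at carbon path, -90.8 kcal/mol, and that on the substituted carbon at sulfur path, -90.6 kcal/mol, are about the same.

One question remains: can either path be named the winner? The barrier in electronic energy above the separated molecules at ωB97M-V/def2-TZVP//B3LYP-D3(BJ)/def2-SVP in the gas phase of the substituted carbon at sulfur path and that of the substituted carbon at carbon path lie 0.3 kcal/mol apart, which counts as about the same. The substituted carbon at carbon path and the substituted carbon at sulfur path lie too close to name a winner.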